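`C[C:5]([CH3:4])=[CH:10][CH-:8][N+:3]#[C:9]C#N`

How does replacing the cyano group on C9 by a cyanomethyl group alter the barrier and the transition state of this hydrogen transfer?

What stays the same in both reactions is the chain from C4 through C5, C10, C8 and N3 to C9, drawn for the cyano member as `C[C:5]([CH3:4])=[CH:10][CH-:8][N+:3]#[C:9]C#N>>C[C:5](=[CH2:4])/[CH:10]=[CH:8]\[N:3]=[CH:9]\C#N` and for the cyanomethyl member as `C[C:5]([CH3:4])=[CH:10][CH-:8][N+:3]#[C:9]CC#N>>C[C:5](=[CH2:4])/[CH:10]=[CH:8]\[N:3]=[CH:9]\CC#N`. In each reactant C5 bears two methyl groups, and C4 is one of them; C8 carries the formal negative charge and N3 the formal positive one. In each reaction H4-C9 forms and H4-C4 breaks in the same step, while C4-C5 rises to a double bond, C10-C8 rises to a double bond, C5-C10 drops to a single bond and N3-C9 drops to a double bond.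

The one change is the group on C9: a cyano group in `C[C:5]([CH3:4])=[CH:10][CH-:8][N+:3]#[C:9]C#N`, a cyanomethyl group in `C[C:5]([CH3:4])=[CH:10][CH-:8][N+:3]#[C:9]CC#N`, where a methylene unit stands between C9 and the cyano group. C9 gains a bond to the former H4, and the change therefore sits on a reacting atom, while C4 stands at the other end of the chain. What does this do to the barrier? Does it alter the balance between the two bonds to H4? Does it alter the end of the step?

Unless the sentence names something else, read every energy as electronic energy at ωB97M-V/def2-TZVP on geometries from B3LYP-D3(BJ)/def2-SVP in the gas phase and every barrier as measured from the reactant at its lowest located minimum. For the barrier, from the cyano member to the cyanomethyl member the barrier in electronic energy above the reactant at its lowest located minimum at ωB97M-V/def2-TZVP//B3LYP-D3(BJ)/def2-SVP in the gas phase goes up by 2.3 kcal/mol, from 16.2 kcal/mol to 18.5 kcal/mol.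

Now the transition states, where by bond order is meant the Wiberg bond order in the IAO basis, by charge the IAO charge, at B3LYP-D3(BJ)/def2-SVP. Take H4-C9, the bond that forms at the changed carbon, and then H4-C4: how far has each come? At the transition state of the cyano member, H4-C4 and H4-C9 are about equally far along, and H4-C4 and H4-C9 are about equally far along at the transition state of the cyanomethyl member. What charge sits on the carbon that bears the group as H4 arrives? The two transition states show C9 with a charge of -0.02 e at the transition state of the cyano member and C9 with a charge of 0.00 e at the transition state of the cyanomethyl member. Where on the path do they stand? The transition state is central in both members. How evenly do the bonds change, and what of the charges on H4 and C4? The two members are about the same in the mean share of their change in bond order that the two forming and breaking bonds have made, the charge on H4, the charge on C4 and the synchronicity, all at the transition state.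

Where does the step end? In the calculation, the reaction energy in electronic energy between the reactant and the product, each at its lowest located minimum at ωB97M-V/def2-TZVP//B3LYP-D3(BJ)/def2-SVP in the gas phase for the cyano member, -24.8 kcal/mol, and that for the cyanomethyl member, -24.1 kcal/mol, are about the same.

For the two barriers once more, the barrier in electronic energy above the reactant at its lowest located minimum at B3LYP-D3(BJ)/def2-SVP in the gas phase for the cyano member, 13.5 kcal/mol, is lower than that for the cyanomethyl member, 15.0 kcal/mol.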